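`C[N-:3][N+:1]#[C:8]C(F)(F)F.N#CC[CH:2]=[CH2:6]`

Start with five atoms: N3, N1, C8, C2 and C6 form the ring of reacting atoms at the saddle point, and each bond that changes here joins two of them. Here is the step as drawn: `C[N-:3][N+:1]#[C:8]C(F)(F)F.N#CC[CH:2]=[CH2:6]>>C[N:3]1[N:1]=[C:8](C(F)(F)F)[C@H:2](CC#N)[CH2:6]1`. The step drawn here, read from left to right, is a 1,3-dipolar cycloaddition of a nitrile imine to an alkene.

What are you looking at on the left? The nitrile imine is `C[N-:3][N+:1]#[C:8]C(F)(F)F`, and its reacting part is a chain of three atoms in the order C8, N1, N3. N3 carries a methyl group and a formal negative charge. N1 stands in the middle with a formal positive charge and no substituent, joined to C8 by a triple bond. C8 carries the trifluoromethyl group. The alkene is `N#CC[CH:2]=[CH2:6]`, and its double bond is C2-C6. C6 is the methylene end, with two hydrogens. C2 bears one hydrogen and a side chain, a methylene group that ends in a cyano group. Neither that side chain nor the trifluoromethyl group has a bond that changes.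

Which atom meets which? C8 bonds to C2, the carbon with the side chain, and C8-C2 is a new bond. N3 bonds to the methylene end, and N3-C6 is a new bond. What about the bonds already there? C2-C6 drops to a single bond. C8-N1, triple on the left, is drawn double on the right. N3-N1 is drawn single on both sides.

And what do you get? The product `C[N:3]1[CH2:6][C@@H:2](CC#N)[C:8](C(F)(F)F)=[N:1]1` is a neutral five-membered ring, closed by the two new bonds. In it, C2 is a stereocentre drawn in one configuration, and N3 still bears its methyl group.

B3LYP-D3(BJ)/def2-SVP for energies, geometries and harmonic frequencies alike, ideal gases at 298.15 K and 1 atm each; in this class two molecules meet at the saddle point, and barriers count from the separated molecules. The Gibbs free energy of activation is the electronic barrier plus the changes in zero-point energy and thermal enthalpy, plus the entropy term, which is minus the temperature times the change in entropy. A correction of +14.6 kcal/mol leads from 2.4 kcal/mol in electronic energy to 17.0 kcal/mol in free energy. The entropy term alone comes to +14.0 kcal/mol: at the saddle point two molecules move as one unit, and free motion has turned into vibration. Four in five of 176 counted reactions of the class show a correction from +12.5 kcal/mol to +14.3 kcal/mol, median +13.2 kcal/mol; here it lies over that range. Adding 13.2 kcal/mol to the electronic barrier of each of these reactions gave the one in free energy to within 1.1 kcal/mol in at least four cases in five: the margin to keep. For this reaction the sum is 15.6 kcal/mol, the computed barrier 17.0 kcal/mol: a gap of 1.4 kcal/mol, outside the margin.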